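In `O=[C:7]=[CH:9]F.C1[CH:4]=[CH:5]1>>O=[C:7]1[C@H:9](F)[C@H:5]2C[C@@H:4]12`, a fluorine and a hydrogen sit on C9 of the ketene, and the neighbouring C7 bears the oxygen and no hydrogen. The step drawn here, read from left to right, is a [2+2] cycloaddition of a ketene with an alkene to a cyclobutanone.

The ketene is a short chain: the oxygen, C7 and C9 are linked by two double bonds that meet at C7. The alkene partner is a three-membered ring of carbon atoms. C4 and C5 are joined by its double bond, each of them bears one hydrogen, and an unlabelled methylene carbon bridges them. The two ends of the ketene differ as drawn, with fluorine at one end and oxygen at the other, while the two alkene carbons carry identical groups. The labels on the alkene carbons therefore only record which end of the ketene meets which carbon.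

Two bonds form between the molecules. C9-C5 forms between the fluorine-bearing carbon and one alkene carbon, and C7-C4 forms between the oxygen-bearing carbon and the other. C9-C7 drops to a single bond, and C4-C5 drops to a single bond. The carbon-oxygen double bond stands on both sides of the arrow, as do the bond between C9 and fluorine and the two bonds to the methylene carbon. No atom leaves, and every atom of both molecules appears in the one product.

New in the product is a four-membered ring of C7, C9, C5 and C4, fused to the three-membered ring through the shared atoms C4 and C5. C7 is now a ring ketone carbon, and C9, C5 and C4 are drawn as stereocentres, with C9 bearing the fluorine.

Both barriers count from the separated molecules, at B3LYP-D3(BJ)/def2-SVP, with geometries and harmonic frequencies of that level, as ideal gases at 298.15 K and 1 atm each; in this class two molecules meet at the saddle point. The Gibbs free energy of activation is the electronic barrier plus the changes in zero-point energy and thermal enthalpy, plus the entropy term, which is minus the temperature times the change in entropy. 4.7 kcal/mol in electronic energy, 17.6 kcal/mol in free energy: a correction of +12.9 kcal/mol. Two molecules become one unit at the saddle point, so free motion turns into vibration: the entropy term alone comes to +12.2 kcal/mol. Four in five of 86 counted reactions of the class show a correction from +12.9 kcal/mol to +14.9 kcal/mol, median +14.1 kcal/mol; here it lies at the lower end of that range. A margin of 1.2 kcal/mol around the electronic barrier plus 14.1 kcal/mol took in at least four in five of these reactions: keep it for a further reaction. 4.7 kcal/mol plus 14.1 kcal/mol makes 18.8 kcal/mol; computed: 17.6 kcal/mol; the gap, 1.2 kcal/mol, lies inside the margin.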